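All right, let us start with the ring on the board, `CC(C)C[C:2]1=[CH:7][CH2:8][C:5](=O)[O:4][CH2:6]1`. It has six atoms: C2, C7, C8, C5, O4 and C6. C2 carries the isobutyl group and is double-bonded to C7, which bears one hydrogen. C5 is the carbonyl carbon of a cyclic ester, with O4 as the ring oxygen on one side and the methylene carbon C8 on the other. A second methylene carbon, C6, links O4 back to C2.

On the right-hand side we have carbon dioxide, `O=[C:5]=[O:4]`, and the diene `[CH2:8]=[CH:7][C:2](=[CH2:6])CC(C)C`, which still has the isobutyl group on C2. Two bonds break, C8-C5 and C6-O4. C8-C7 rises to a double bond, C2-C6 rises to a double bond, and O4-C5 rises to a double bond. C7-C2 drops to a single bond.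

How high is the saddle point of this step? What energy separates the two sides? And what does each level of theory give for these two quantities?

We work with one set of geometries: the saddle point and the minima on both sides were optimised at B3LYP-D3(BJ)/def2-SVP, and every other level is a single point on those geometries. Energies are given in electronic energy at B3LYP-D3(BJ)/def2-SVP in the gas phase, unless something else is named, and a barrier is counted from the reactant at its lowest located minimum. For the loss of carbon dioxide from our ring, the calculation gives a 41.6 kcal/mol barrier in electronic energy above the reactant at its lowest located minimum at B3LYP-D3(BJ)/def2-SVP in the gas phase. For the overall step it finds a 3.0 kcal/mol reaction energy in electronic energy between the separate, relaxed molecules of the two sides at B3LYP-D3(BJ)/def2-SVP in the gas phase.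

The dispersion term is the next thing we strike out on the board. The step now carries a 42.0 kcal/mol barrier in electronic energy above the reactant at its lowest located minimum at B3LYP/def2-SVP//B3LYP-D3(BJ)/def2-SVP in the gas phase. Its overall energy change is a -0.7 kcal/mol reaction energy in electronic energy between the separate, relaxed molecules of the two sides at B3LYP/def2-SVP//B3LYP-D3(BJ)/def2-SVP in the gas phase. At B3LYP-D3(BJ)/def2-SVP, in electronic energy, the D3(BJ) dispersion term moves the barrier, counted from the reactant at its lowest located minimum, by 0.4 kcal/mol, which counts as about the same.

Now we put the dispersion term back and change the basis set. This step then has a 38.3 kcal/mol barrier in electronic energy above the reactant at its lowest located minimum at B3LYP-D3(BJ)/def2-TZVP//B3LYP-D3(BJ)/def2-SVP in the gas phase. Overall we write down a -3.3 kcal/mol reaction energy in electronic energy between the separate, relaxed molecules of the two sides at B3LYP-D3(BJ)/def2-TZVP//B3LYP-D3(BJ)/def2-SVP in the gas phase. Going from B3LYP-D3(BJ)/def2-SVP to B3LYP-D3(BJ)/def2-TZVP//B3LYP-D3(BJ)/def2-SVP, in electronic energy in the gas phase, lowers the barrier, counted from the reactant at its lowest located minimum, by 3.3 kcal/mol.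

Next we keep that basis set and change the functional, one name at a time. The ring opening comes out with a 48.4 kcal/mol barrier in electronic energy above the reactant at its lowest located minimum at M06-2X/def2-TZVP//B3LYP-D3(BJ)/def2-SVP in the gas phase. The overall step has a 2.5 kcal/mol reaction energy in electronic energy between the separate, relaxed molecules of the two sides at M06-2X/def2-TZVP//B3LYP-D3(BJ)/def2-SVP in the gas phase. Going from B3LYP-D3(BJ)/def2-SVP to M06-2X/def2-TZVP//B3LYP-D3(BJ)/def2-SVP, in electronic energy in the gas phase, raises the barrier, counted from the reactant at its lowest located minimum, by 6.8 kcal/mol.

The next name on the board brings a 47.0 kcal/mol barrier in electronic energy above the reactant at its lowest located minimum at ωB97M-V/def2-TZVP//B3LYP-D3(BJ)/def2-SVP in the gas phase. Beside it we note a 2.5 kcal/mol reaction energy in electronic energy between the separate, relaxed molecules of the two sides at ωB97M-V/def2-TZVP//B3LYP-D3(BJ)/def2-SVP in the gas phase. Going from B3LYP-D3(BJ)/def2-SVP to ωB97M-V/def2-TZVP//B3LYP-D3(BJ)/def2-SVP, in electronic energy in the gas phase, raises the barrier, counted from the reactant at its lowest located minimum, by 5.4 kcal/mol.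

One entry remains, and it returns to the basis set we started from. There the step shows a 49.3 kcal/mol barrier in electronic energy above the reactant at its lowest located minimum at ωB97X-D/def2-SVP//B3LYP-D3(BJ)/def2-SVP in the gas phase. The overall step stands at a 7.0 kcal/mol reaction energy in electronic energy between the separate, relaxed molecules of the two sides at ωB97X-D/def2-SVP//B3LYP-D3(BJ)/def2-SVP in the gas phase. Going from B3LYP-D3(BJ)/def2-SVP to ωB97X-D/def2-SVP//B3LYP-D3(BJ)/def2-SVP, in electronic energy in the gas phase, raises the barrier, counted from the reactant at its lowest located minimum, by 7.7 kcal/mol.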